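The bonds to break and make, as `C[C:2]1=[C:1](c2ccoc2)[CH2:6][C:7](=[O:9])[CH2:4]1>>C[C:2]([C:1](c1ccoc1)=[CH2:6])=[CH2:4].[C-:7]#[O+:9]` draws them: C6-C7 and C4-C7 have to break, and no pair of atoms gets a bond it did not already have. As drawn, from left to right, this step is a cheletropic loss of carbon monoxide from a cyclic ketone to a diene. On the left stands a five-membered ring of C1, C2, C4, C7 and C6. C7 is the ketone carbon, double-bonded to O9. C6 links C7 to C1, and C4 links C7 to C2; each of these two methylene carbons carries two hydrogens. C1 and C2 share the ring's carbon-carbon double bond. C1 bears a furan ring, attached through a carbon that is one atom removed from the furan oxygen, and C2 bears a methyl group. On the right stand two molecules. One is carbon monoxide, made of C7 and O9, with the formal negative charge on C7 and the formal positive charge on O9. The other is an open-chain diene whose four carbons run C6, C1, C2, C4 in a row, with C6 and C4 as its two methylene ends. C1-C2 drops to a single bond. C6-C1 and C2-C4 each rise to a double bond, and C7-O9 rises to a triple bond. A reaction energy is the difference between the separate, relaxed molecules of the two sides; only the level of the energy changes: the geometries are those of B3LYP-D3(BJ)/def2-SVP; the energies are electronic, in the gas phase. For this step the calculation gives a reaction energy of 27.0 kcal/mol at M06-2X/def2-TZVP and of 27.8 kcal/mol at ωB97M-V/def2-TZVP; the shift is +0.8 kcal/mol. In this class, with 454 steps counted, shifts run from +1.0 kcal/mol to +2.6 kcal/mol in eight cases of ten, with a median of +1.8 kcal/mol; this step, one of those counted, lies under that span. For a further step in this class, the class's rule gives its reaction energy at ωB97M-V/def2-TZVP as the one at M06-2X/def2-TZVP plus 1.8 kcal/mol, allowing 0.8 kcal/mol (how far the span above reaches from its median); it is the shift's spread that the margin measures: how near either level comes to the true value is another matter. Worked on this step, 27.0 kcal/mol plus 1.8 kcal/mol makes 28.8 kcal/mol; the calculation at ωB97M-V/def2-TZVP has 27.8 kcal/mol, a gap of 1.0 kcal/mol, outside the margin.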